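`COC(=O)[C@H:1]1[CH:3]=[CH:6][CH:2]=[CH:7]1`

What happens to this hydrogen shift when the methoxycarbonyl group on C1 is replaced by a phenyl group?

Good question; let us begin with the drawings. Both reactants, `COC(=O)[CH:1]1[CH:3]=[CH:6][CH:2]=[CH:7]1` and `[CH:6]1=[CH:3][CH:1](c2ccccc2)[CH:7]=[CH:2]1`, are five-membered rings with two double bonds. In each, the one saturated ring carbon, C1, carries H1 and the varied group. That group sits directly on an atom that loses a bond, and nothing else differs between the two reactions. H1-C1 breaks and H1-C7 forms, and C7 is bonded directly to C1. Around the ring, C1-C3 rises to a double bond, and so does C6-C2; C3-C6 and C2-C7 each drop to a single bond.

From the structures one would expect C1 to flatten as H1 departs. The forecaster reasoned that a group able to spread out the density building up there should help the barrier. It thought the ester carbonyl would be a strong acceptor at that carbon. It judged that the phenyl ring would be a moderate delocalizer. The forecaster expected the methoxycarbonyl member to have the lower barrier. It guessed a size for the gap as well.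

Now to the energies. Unless something else is named, an energy here is an electronic energy at ωB97M-V/def2-TZVP on geometries from B3LYP-D3(BJ)/def2-SVP in the gas phase, and a barrier is counted from the reactant at its lowest located minimum. On the order of the two members, the blind forecast that the methoxycarbonyl member would have the lower barrier holds: the barrier in electronic energy above the reactant at its lowest located minimum at ωB97M-V/def2-TZVP//B3LYP-D3(BJ)/def2-SVP in the gas phase for the phenyl member, 24.0 kcal/mol, is higher than that for the methoxycarbonyl member, 22.5 kcal/mol. The blind forecast of 2.0 kcal/mol for the gap by which the methoxycarbonyl member would lie below the other, both barriers taken in electronic energy above the reactant at its lowest located minimum at ωB97M-V/def2-TZVP//B3LYP-D3(BJ)/def2-SVP in the gas phase, came out 0.5 kcal/mol too large, which counts as a hit. The barrier in electronic energy above the reactant at its lowest located minimum at ωB97M-V/def2-TZVP//B3LYP-D3(BJ)/def2-SVP in the gas phase of the phenyl member lies 1.5 kcal/mol above that of the methoxycarbonyl member.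

Next come the transition states. Bond orders are Wiberg bond orders in the IAO basis, at B3LYP-D3(BJ)/def2-SVP. The two bonds to ask about are those that carry H1 between C1 and C7. Take the methoxycarbonyl member, with its group on the carbon that H1 leaves: H1-C7 at the transition state of the methoxycarbonyl member, 1.34 Å, is longer than H1-C1, 1.29 Å. Now the phenyl member, with its own group on that carbon: H1-C7 at the transition state of the phenyl member, 1.34 Å, is longer than H1-C1, 1.29 Å. Across the pair, the two members are about the same in the H1-C7 distance, the H1-C1 distance, the mean share of their change in bond order that the two forming and breaking bonds have made and the synchronicity, all at the transition state. As for the position along the path, the transition state is central in both members.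

Then there is the place where the step ends: The reaction energy in electronic energy between the separate, relaxed molecules of the two sides at ωB97M-V/def2-TZVP//B3LYP-D3(BJ)/def2-SVP in the gas phase for the methoxycarbonyl member, -6.4 kcal/mol, is lower than that for the phenyl member, -5.0 kcal/mol. Set the barriers above beside those on the geometries' own method: the barrier in electronic energy above the reactant at its lowest located minimum at B3LYP-D3(BJ)/def2-SVP in the gas phase for the methoxycarbonyl member, 21.2 kcal/mol, is lower than that for the phenyl member, 23.0 kcal/mol.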